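`N#CC[C@@H:8]1[O:5][CH2:9]1`

A cyanomethyl group sits on C8, one of the two ring carbons of the epoxide in `N#CC[C@@H:8]1[O:5][CH2:9]1>>N#CC[CH2:8][O+:5]=[CH-:9]`; the other ring carbon, C9, carries two hydrogens, H9 among them, and O5 links the two. By its class are meant the steps of two public data sets, computed anew, that share its pattern of bonds formed, broken and changed in order between the same elements. The reactant is a single molecule and so is the product: the step is an isomerisation, with no partner and no second fragment on either side. The ring has three members, two carbons and one oxygen, and the side chain is the one group on it apart from hydrogen. C8 bears one hydrogen of its own, the oxygen O5, the neighbouring ring carbon C9 and the methylene of the side chain, and as drawn it is a stereocentre. The cyano group stands at the end of that side chain, one carbon away from C8; neither it nor the methylene that carries it takes part in any bond change as drawn. Four named atoms take part: C8, C9, O5 and H9. Among them, two bonds break and one forms. C8-C9 breaks, which opens the ring. C9-H9 breaks, and H9 passes across to C8, where C8-H9 forms. C9-O5 rises to a double bond. The product is an open chain in which two methylene carbons join the cyano group to O5: C8 now bears two hydrogens and is no longer a stereocentre, O5 carries a formal positive charge, and C9, with one hydrogen left, carries a formal negative charge. Gas phase, electronic energies, barriers from the minimum at the reactant end of the path; the geometries come from B3LYP-D3(BJ)/def2-SVP. From B3LYP/def2-SVP to B3LYP-D3(BJ)/def2-SVP this step's barrier goes from 82.2 kcal/mol to 82.0 kcal/mol: by -0.2 kcal/mol. That move has a median of -0.3 kcal/mol in its class (223 steps computed alike) and runs from -0.6 kcal/mol to +0.2 kcal/mol in eight of ten: this step lies inside that span. A small median move, -0.3 kcal/mol: what counts on a next step of this class computed alike is the allowance, 0.5 kcal/mol around the barrier at B3LYP/def2-SVP with the median added: it held in eight of ten or more of these steps. This step's own sum, 81.9 kcal/mol, misses its barrier at B3LYP-D3(BJ)/def2-SVP by 0.1 kcal/mol: within the allowance; with nothing added the two barriers lie 0.2 kcal/mol apart; this step is one of the 223 steps counted.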